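I start with what is drawn. The reactant is `CN[C@@H](C)C#N`, with labels `CN[C@@H:8](C)[C:9]#[N:2]`. C8 is a stereocentre. It carries four things: a hydrogen, a methyl group, a methylamino group and the cyano group. The cyano group is attached through its carbon, C9, and C9 is triply bonded to N2. N2 has no other neighbour.

Now the product, `CN[C@@H:8](C)[N+:2]#[C-:9]`. The same two atoms are still triply bonded to each other, but the group is turned end for end. N2 is now the atom on C8 and bears a formal positive charge. C9 is terminal and bears a formal negative charge. The methyl group, the methylamino group and the hydrogen stay where they were on C8.

That fixes the bookkeeping. C8-C9 breaks. C8-N2 forms. Nothing else in the drawing changes its connections.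

My questions are these. Where on the path does the transition state lie? How high is it? Do the two bonds change hand in hand, or one and then the other? And how does the cyano unit stand relative to C8 at the top?

I need conventions before I read anything. On energies, what follows is electronic energy at B3LYP-D3(BJ)/def2-SVP in the gas phase wherever nothing else is named, with each barrier counted from the minimum at the reactant end of the path. On bonding, by bond order is meant the Wiberg bond order in the IAO basis.

I go to the top of the path and look at both distances from C8, the one to C9 and the one to N2. In the calculation, 43% into the stretch of the path in which the bonds change, the electronic energy at B3LYP-D3(BJ)/def2-SVP in the gas phase stands at 45.0 kcal/mol above the minimum at the reactant end of the path; C8-N2 is 2.43 Å long (bond order 0.14), C8-C9 is 2.29 Å long (0.25).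

That point is the saddle. The climb to it comes out as a 45.0 kcal/mol barrier in electronic energy above the minimum at the reactant end of the path at B3LYP-D3(BJ)/def2-SVP in the gas phase. A single-point energy on the same geometries yields a 43.6 kcal/mol barrier in electronic energy above the minimum at the reactant end of the path at ωB97M-V/def2-TZVP//B3LYP-D3(BJ)/def2-SVP in the gas phase.

The height is settled. The sequence is next. I ask which of the two contacts to C8 changes ahead of the other over the whole path. The computed bond orders decide it: along the path C8-N2 lags behind C8-C9.

One thing is left. I want to see the product end, where N2 is the atom attached to C8 and C9 is the free terminus. What do the two distances and the energy look like there? The optimised path has this near its end: 99% into the stretch of the path in which the bonds change, the electronic energy at B3LYP-D3(BJ)/def2-SVP in the gas phase stands at 23.7 kcal/mol above the minimum at the reactant end of the path; C8-N2 is 1.53 Å long (bond order 0.84), C8-C9 is 2.49 Å long (0.04).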